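I read the groups off the drawing: `CC(=O)[C:4](=[O:8])[NH2:9].O[CH2:3][CH2:7][OH:1]>>CC(=O)[C:4]([OH:8])([NH2:9])[CH2:3]O.[O:1]=[CH2:7]`. C4 is the carbonyl carbon of a primary amide. It bears O8 and the amino nitrogen N9, and an acetyl group stands next to it. In the diol, C3 and C7 are joined, and each carries a hydroxyl group. H1 sits on O1, the oxygen on C7.

Now the bonds. C3-C4 forms. C3-C7 breaks. O1-H1 breaks and H1-O8 forms. That makes two bonds formed and two broken. C7-O1 rises to a double bond, and this end of the diol leaves as formaldehyde, `C=O`. C4-O8 drops to a single bond. In the other product, `CC(=O)[C:4]([NH2:9])([OH:8])[CH2:3]O`, C4 carries C3, the hydroxyl oxygen O8 and N9.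

So a carbon and a hydrogen both pass from the diol to the amide carbonyl in one step. I take that as settled. The saddle point of this step and the minima on both sides were optimised at B3LYP-D3(BJ)/def2-SVP. At the saddle point, six of the seven named atoms form a ring: C3, C4, O8, H1, O1 and C7. N9 stands outside it.

Two questions are open. How high is this saddle point? And what do other levels give on these geometries?

What follows is electronic energy at B3LYP-D3(BJ)/def2-SVP in the gas phase wherever nothing else is named, with each barrier counted from the separated molecules. For this step the calculation gives a 61.6 kcal/mol barrier in electronic energy above the separated molecules at B3LYP-D3(BJ)/def2-SVP in the gas phase. For the overall change I note a reaction energy in electronic energy between the separate, relaxed molecules of the two sides at B3LYP-D3(BJ)/def2-SVP in the gas phase that comes to 18.0 kcal/mol.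

Next I keep the geometries and take another single point. The saddle point now carries a 73.6 kcal/mol barrier in electronic energy above the separated molecules at M06-2X/def2-TZVP//B3LYP-D3(BJ)/def2-SVP in the gas phase. Beside it I write a reaction energy in electronic energy between the separate, relaxed molecules of the two sides at M06-2X/def2-TZVP//B3LYP-D3(BJ)/def2-SVP in the gas phase that comes to 19.4 kcal/mol. In electronic energy in the gas phase, the change from B3LYP-D3(BJ)/def2-SVP to M06-2X/def2-TZVP//B3LYP-D3(BJ)/def2-SVP raises the barrier, counted from the separated molecules, by 12.0 kcal/mol.

One more single point remains on those same geometries. Here the computed step has a 75.4 kcal/mol barrier in electronic energy above the separated molecules at ωB97M-V/def2-TZVP//B3LYP-D3(BJ)/def2-SVP in the gas phase. For the two sides I note a reaction energy in electronic energy between the separate, relaxed molecules of the two sides at ωB97M-V/def2-TZVP//B3LYP-D3(BJ)/def2-SVP in the gas phase that comes to 18.6 kcal/mol. In electronic energy in the gas phase, the change from B3LYP-D3(BJ)/def2-SVP to ωB97M-V/def2-TZVP//B3LYP-D3(BJ)/def2-SVP raises the barrier, counted from the separated molecules, by 13.8 kcal/mol.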